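What path does the step `C=[C:6]([OH:8])/[C:1](C)=[C:9](\C)N>>C=[C:6]=[C:1](C)[C:9](C)(N)[OH:8]` take, where does its transition state lie, and how high is its barrier?

In the reactant, C6 carries the hydroxyl group and is double-bonded to a methylene end. Next to it, C1 carries a methyl group and is double-bonded to C9, and C9 carries a methyl group and the amino group. The drawn product has the hydroxyl group on C9, so O8 has moved across C1 from one end of the three-carbon unit to the other. C9 is now a saturated carbon with four single bonds: to C1, the methyl group, the amino group and O8. C6 stands between the methylene carbon and C1 with a double bond to each, which makes it the central carbon of an allene. Comparing the two drawings, C9-O8 forms and C6-O8 breaks, while C1-C9 drops to a single bond and C6-C1 rises to a double bond. One sigma bond to oxygen is therefore traded for another. At the transition state the reacting atoms C6, C1, C9 and O8 form a ring of four atoms.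

From these structures one would expect a costly shift, because the oxygen would have to stay partly bonded to both C6 and C9. The forecaster pictured the oxygen bridging these two carbons in one movement. It reasoned that the oxygen would take up a good deal of negative charge and that the three carbons would take up positive charge. The amino group on C9 should stabilise that positive charge strongly, and the methyl groups on C1 and C9 should add to the effect. The barrier should therefore fall well below that of an unsubstituted migration. In the forecaster's view the allene should be less stable than the conjugated reactant, so the product end should lie uphill. The forecaster reasoned that the transition state would then be late and would resemble the allene. It concluded that C6-O8 would loosen first and that the oxygen would be nearly free before C9-O8 tightened. It also expected a single stage through one saddle.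

The path itself comes next. The level is B3LYP-D3(BJ)/def2-SVP in the gas phase and the energies are given in electronic energy, unless something else is named; a barrier is counted from the minimum at the reactant end of the path. The bond orders are of Wiberg's kind, in the IAO basis and the charges are IAO charges. The atom to watch along the way is O8, lying between C9 and C6, and its two distances are the place to look. Seen from O8, at 51% of the stretch of the path in which the bonds change the electronic energy at B3LYP-D3(BJ)/def2-SVP in the gas phase is 63.6 kcal/mol above the minimum at the reactant end of the path, with C9-O8 at 1.84 Å (bond order 0.42), C6-O8 at 1.66 Å (0.65).

Where on the path does the transition state lie? The transition state comes at 57% of the stretch of the path in which the bonds change. In terms of position, the blind forecast that the transition state would be late does not hold: judged by how far the bond changes have come, the transition state is central.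

How high does that saddle point stand? The calculation gives a barrier in electronic energy above the minimum at the reactant end of the path at B3LYP-D3(BJ)/def2-SVP in the gas phase that comes to 64.7 kcal/mol. Beside it stands a barrier in electronic energy above the minimum at the reactant end of the path at ωB97M-V/def2-TZVP//B3LYP-D3(BJ)/def2-SVP in the gas phase that comes to 64.2 kcal/mol. The blind forecast of 36.0 kcal/mol for the barrier in electronic energy above the minimum at the reactant end of the path at B3LYP-D3(BJ)/def2-SVP in the gas phase was 28.7 kcal/mol too low.

Do the two bonds to oxygen change one after the other? Each can be placed on the path by the point at which it has gone through the middle of its change. In the calculation, C9-O8 reaches half of its change at 55% of the stretch of the path in which the bonds change, and C6-O8 reaches half of its change at 58% of that stretch. On the sequence, the blind forecast that C6-O8 would change before C9-O8 along the path does not hold: along the path C9-O8 and C6-O8 change together.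

Does the path break up into separate stages? The forecast that the path would run in one stage holds: the path has a single stage.

What stands on the far side of the saddle point? The two distances from O8 are again the place to look, now with the old bond to C6 as the one to check. At 99% of the stretch of the path in which the bonds change the electronic energy at B3LYP-D3(BJ)/def2-SVP in the gas phase is 33.2 kcal/mol above the minimum at the reactant end of the path, with C9-O8 at 1.48 Å (bond order 0.88), C6-O8 at 2.23 Å (0.04). The point at 99% of that stretch is not the path's end: its energy stands 16.5 kcal/mol above the minimum at the product end of the path. The step comes with a 16.7 kcal/mol reaction energy in electronic energy between the minima at the two ends of the path at B3LYP-D3(BJ)/def2-SVP in the gas phase.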